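At the reactant end of the path stands the anion `O=C([N-]Br)C(F)F`, whose atoms are followed here by their labels, as in `F[CH:5](F)[C:7](=[O:2])[N-:4][Br:3]`. C7 is the carbonyl carbon: it bears O2 by a double bond and is joined by single bonds to C5 and to N4. C5 carries two fluorine atoms and one hydrogen. N4 bears the formal negative charge and is joined to Br3. The step as a whole is `F[CH:5](F)[C:7](=[O:2])[N-:4][Br:3]>>F[CH:5](F)[N:4]=[C:7]=[O:2].[Br-:3]`. The step drawn here, read from left to right, is a Hofmann rearrangement of an N-haloamide anion to an isocyanate and a halide ion.

Setting the two sides of the drawing against each other, three bonds are marked for change. C5-N4 forms. C5-C7 breaks. N4-Br3 breaks, and Br3 appears on the right as the bromide ion `[Br-]`. The atom N4 stands in two of these three bonds, and so does C5. In the isocyanate `[O:2]=[C:7]=[N:4][CH:5](F)F`, C5 sits on N4, and N4 is joined to C7 by a double bond, so C7-N4 rises to a double bond. O2-C7 is drawn double on both sides. The two fluorine atoms and the hydrogen stay on C5 throughout the drawing. This discussion concerns one path of one anion, and the questions put to it are about position and sequence. The path runs in one stage.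

Following these bonds along the path takes two conventions. Energies are given in electronic energy at B3LYP-D3(BJ)/ma-def2-SVP (with p functions on hydrogen) in a conductor-like polarizable continuum model of water, unless something else is named, and a barrier is counted from the minimum at the reactant end of the path; the geometries were optimised in that medium too. By bond order is meant the Wiberg bond order in the IAO basis, by charge the IAO charge.

The atoms to watch on the climb are C5 and N4, the pair that has to bond, along with C7 and Br3, their present partners. At 3% of the stretch of the path in which the bonds change the electronic energy at B3LYP-D3(BJ)/ma-def2-SVP (with p functions on hydrogen) in a conductor-like polarizable continuum model of water is 9.8 kcal/mol above the minimum at the reactant end of the path, with C5-N4 at 2.29 Å (bond order 0.05), C5-C7 at 1.59 Å (0.84), N4-Br3 at 2.20 Å (0.85).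

Where does the transition state lie on this path? The transition state comes at 41% of the stretch of the path in which the bonds change. And how high does it stand? The calculation finds a barrier of 24.8 kcal/mol in electronic energy above the minimum at the reactant end of the path at B3LYP-D3(BJ)/ma-def2-SVP (with p functions on hydrogen) in a conductor-like polarizable continuum model of water. Beside that figure stands a barrier of 27.0 kcal/mol in electronic energy above the minimum at the reactant end of the path at ωB97M-V/def2-TZVP//B3LYP-D3(BJ)/ma-def2-SVP (with p functions on hydrogen) in a conductor-like polarizable continuum model of water.

How far have the three bonds come by then? The three forming and breaking bonds have made 47% of their change in bond order at the transition state, on average: by that measure (under 40% early, over 60% late) it is central; where it lies on the way, in per cent of the stretch, is another measure. And how does C5-N4 stand at that point beside the two breaking bonds? C5-C7 is further along than C5-N4 at the transition state, and N4-Br3 is further along than C5-N4 at the transition state.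

Do the bonds change together or one after the other? Along the path C5-N4 lags behind N4-Br3, and along the path C5-C7 changes before C5-N4.

Now the same three bonds are the ones to read: C5-N4, C5-C7 and N4-Br3. At 97% of the stretch of the path in which the bonds change the electronic energy at B3LYP-D3(BJ)/ma-def2-SVP (with p functions on hydrogen) in a conductor-like polarizable continuum model of water is 20.7 kcal/mol below the minimum at the reactant end of the path, with C5-N4 at 1.52 Å (bond order 0.92), C5-C7 at 2.13 Å (0.06), N4-Br3 at 3.09 Å (0.01). The point at 97% of that stretch is not the path's end: its energy stands 20.5 kcal/mol above the minimum at the product end of the path. The calculation gives a reaction energy in electronic energy between the minima at the two ends of the path at B3LYP-D3(BJ)/ma-def2-SVP (with p functions on hydrogen) in a conductor-like polarizable continuum model of water that comes to -41.2 kcal/mol.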